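In `CC(C)(C)/[N:5]=[N:3]/[C:1](=O)[OH:2]` a tert-butyl group sits on N5, which is joined by a double bond to N3. N3 carries the carboxyl carbon C1, and C1 bears a carbonyl oxygen and the hydroxyl oxygen O2. The product `CC(C)(C)[N:5]([OH:2])[N:3]=[C:1]=O` has the same tert-butyl group on N5, but the hydroxyl group now stands on that nitrogen, and C1 is left with two neighbours, N3 and the carbonyl oxygen. With labels on the reacting atoms the step is `CC(C)(C)/[N:5]=[N:3]/[C:1](=O)[OH:2]>>CC(C)(C)[N:5]([N:3]=[C:1]=O)[OH:2]`. Reading one structure against the other, O2-N5 forms and C1-O2 breaks. N5-N3 drops to a single bond, and C1-N3 rises to a double bond. The hydroxyl group thus moves from one end of the chain C1, N3, N5 to the other, and the reacting atoms C1, N3, N5 and O2 form a ring of four atoms at the transition state.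

From the structures alone the forecaster reasoned that a shift through four centres would demand a reorganisation of the pi system and would therefore cost a high barrier. The forecaster thought that a lone pair on O2 could start to bond to N5 while the bond to carbon was still partly there, which should keep the cost below that of a shift between carbon atoms only. The forecaster argued that the product gives up a carboxylic acid for an isocyanate and a weak nitrogen-oxygen bond, so the step was expected to run uphill. For an uphill step the forecaster expected a late transition state. The forecaster assumed that the carbon-oxygen bond would have to give way before the new bond was well established, so the cleavage of C1-O2 was expected to come before the formation of O2-N5. The whole change was expected to pass in one stage through a single transition state.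

Two conventions are needed to follow the path. For the energies, barriers are counted from the minimum at the reactant end of the path; unless something else is named they are given in electronic energy, in the gas phase, at B3LYP-D3(BJ)/def2-SVP. For the bonds, by bond order is meant the Wiberg bond order in the IAO basis. The place to look at the start of the stretch is the gap between the hydroxyl oxygen and the nitrogen that will receive it, beside the bond that still ties this oxygen to carbon: 1% into the stretch of the path in which the bonds change, the electronic energy at B3LYP-D3(BJ)/def2-SVP in the gas phase stands at 31.0 kcal/mol above the minimum at the reactant end of the path; O2-N5 is 2.24 Å long (bond order 0.05), C1-O2 is 1.38 Å long (1.02). The same two contacts are the ones to watch at the top of the profile, where 59% into that stretch the energy stands at 66.3 kcal/mol; O2-N5 is 1.85 Å long (bond order 0.54), C1-O2 is 1.72 Å long (0.53). Where does the saddle point lie? In the calculation, the transition state lies at 59% of the stretch of the path in which the bonds change. On its position, the blind forecast that the transition state would be late does not hold: judged by how far the bond changes have come, the transition state is central.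

How do the two bonds to O2 stand against each other there? The calculation finds that at the transition state, O2-N5 and C1-O2 are about equally far along. Along the path, O2-N5 is half changed at 56% of the stretch of the path in which the bonds change, and C1-O2 is half changed at 57% of that stretch. As for the sequence, the blind forecast that C1-O2 would change before O2-N5 along the path stays open: the calculation does not settle it. The forecast that the path would run in one stage holds: along the path the bonds change in one stage.

How high is the climb? The path has a barrier in electronic energy above the minimum at the reactant end of the path at B3LYP-D3(BJ)/def2-SVP in the gas phase that comes to 66.3 kcal/mol. A single-point energy on the same geometries yields a barrier in electronic energy above the minimum at the reactant end of the path at ωB97M-V/def2-TZVP//B3LYP-D3(BJ)/def2-SVP in the gas phase that comes to 70.9 kcal/mol. Concerning the height, the blind forecast of 42.0 kcal/mol for the barrier in electronic energy above the minimum at the reactant end of the path at B3LYP-D3(BJ)/def2-SVP in the gas phase lies 24.3 kcal/mol under the calculated value.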